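Which bonds have to be made and broken between the named atoms of `O=C1C=CC(=O)[CH:5]=[C:8]1Br.FC(F)(F)[C:4](=[O:3])[O:1][OH:10]>>O=C1C=CC(=O)[C@@H:5]2[C@@:8]1(Br)[O:10]2.FC(F)(F)[C:4]([OH:3])=[O:1]`? As drawn, from left to right, this step is an epoxidation of an alkene by a peracid (the Prilezhaev reaction).

Start on the left side. The alkene partner is a bromobenzoquinone: a six-membered carbon ring with two carbonyl groups and two carbon-carbon double bonds. Of those double bonds, C8-C5 is the one that reacts. What does each of its ends carry? C8 bears the bromine and is joined to one ring carbonyl carbon. C5 bears a hydrogen and is joined to the other ring carbonyl carbon. The second ring double bond and both carbonyl groups of the ring stand unchanged on the right.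

The peracid is trifluoroperacetic acid. You see a trifluoromethyl group on C4, a double bond from C4 to O3, and a single bond from C4 to O1. O1 is joined to O10, and O10 carries H10.

Now the answer to the question. Three bonds form and two break. What happens to O10? O10-O1 breaks and O10-H10 breaks, while C8-O10 forms and C5-O10 forms. Where does H10 go? It does not leave the peracid's atoms: H10-O3 forms, on the oxygen that was the carbonyl oxygen. At C4 the two oxygens trade roles: C4-O3 drops to a single bond and O1-C4 rises to a double bond. C8-C5 drops to a single bond.

What is new on the right? A three-membered ring of C8, C5 and O10 now shares C8-C5 with the six-membered ring, and C8 bears both bromine and O10. Beside it stands trifluoroacetic acid.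

On geometries from B3LYP-D3(BJ)/def2-SVP throughout: electronic energies in the gas phase, with barriers from the separated molecules. The barrier of this step: 13.5 kcal/mol at B3LYP-D3(BJ)/def2-SVP; 26.5 kcal/mol at ωB97M-V/def2-TZVP; the move, +13.0 kcal/mol. Eight of ten of the 149 steps of its class computed alike show a move between +10.9 kcal/mol and +13.4 kcal/mol, with a median of +12.4 kcal/mol: this step lies inside that span. Add the class's median to a barrier at B3LYP-D3(BJ)/def2-SVP: in eight of ten or more of these steps the sum lay within 1.5 kcal/mol of the barrier at ωB97M-V/def2-TZVP; on a next step of the class allow for as much. Held against this step: the sum, 25.9 kcal/mol, lies 0.6 kcal/mol from the barrier at ωB97M-V/def2-TZVP, 26.5 kcal/mol: inside the allowance.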